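Study notes for this step, starting at the reactant end of the path, where neither new bond has started to form. The reaction as drawn: `C=C/[CH:3]=[N+:5](/C)[CH2-:1].C/[CH:2]=[CH:9]/CC#N>>C=C[C@H:3]1[N:5](C)[CH2:1][C@H:2](C)[C@H:9]1CC#N`. The step drawn here, read from left to right, is a 1,3-dipolar cycloaddition of an azomethine ylide to an alkene.

Take the left-hand molecule, `C=C/[CH:3]=[N+:5](/C)[CH2-:1]`, atom by atom. C3 carries a vinyl group and is double-bonded to N5. N5 carries a methyl group and the formal positive charge. C1 is a methylene end bonded to N5, and it carries the formal negative charge. So the chain C3, N5, C1 is the three-atom unit, with its two carbon ends at C3 and C1.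

Now the right-hand molecule, `C/[CH:2]=[CH:9]/CC#N`. C2 and C9 share the double bond. C2 carries a methyl group, and C9 carries a methylene that holds the cyano group.

The product side is `C=C[C@H:3]1[N:5](C)[CH2:1][C@H:2](C)[C@H:9]1CC#N`. Two bonds form: C3-C9 and C1-C2. C3-N5 drops to a single bond, and C9-C2 drops to a single bond. The drawn product holds a five-membered ring with one nitrogen in it. Walking round that ring gives C3, N5, C1, C2, C9 and back to C3. The vinyl group stays on C3, one methyl group stays on N5, the other stays on C2, and the cyano arm stays on C9. Neither formal charge remains in the drawing.

The saddle point in this calculation is endo, with methyl as the reference group, and its reacting atoms form a ring of five atoms.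

Two conventions for everything below. Unless something else is named, an energy here is an electronic energy at B3LYP-D3(BJ)/def2-SVP in the gas phase and a barrier is counted from the complex of the two partners. By bond order is meant the Wiberg bond order in the IAO basis.

Now along the path. The path runs in one stage.

Where does the transition state lie? The transition state is reached at 32% of the stretch of the path in which the bonds change. Look at C3-C9 and C1-C2: the point at 32% of the stretch of the path in which the bonds change has an electronic energy at B3LYP-D3(BJ)/def2-SVP in the gas phase of 6.3 kcal/mol above the complex of the two partners, with 2.69 Å for C3-C9 (bond order 0.21), 2.24 Å for C1-C2 (0.34).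

How high is the barrier? The step has a 6.3 kcal/mol barrier at B3LYP-D3(BJ)/def2-SVP in the gas phase, in electronic energy, above the complex of the two partners. Beside it stands an 8.6 kcal/mol barrier at ωB97M-V/def2-TZVP//B3LYP-D3(BJ)/def2-SVP in the gas phase, in electronic energy, above the complex of the two partners.

How far have the two forming bonds come at the transition state? Early or late is judged here by the bond orders: on average the two forming bonds have come 27% of their way at the transition state (early under 40%, late over 60%), which makes it early; the place on the way, in per cent of the stretch, is a second measure.

Then back to C3-C9 and C1-C2: the point at 98% of the stretch of the path in which the bonds change has an electronic energy at B3LYP-D3(BJ)/def2-SVP in the gas phase of 35.5 kcal/mol below the complex of the two partners, with 1.75 Å for C3-C9 (bond order 0.88), 1.56 Å for C1-C2 (0.97). The point at 98% of that stretch is not the path's end: its energy stands 17.9 kcal/mol above the minimum at the product end of the path. The step as a whole has a reaction energy of -53.4 kcal/mol at B3LYP-D3(BJ)/def2-SVP in the gas phase, in electronic energy, between the minima at the two ends of the path. On the same geometries the more reliable ωB97M-V/def2-TZVP gives this step a reaction energy of -63.5 kcal/mol.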